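Groups on and next to the reacting atoms, read straight off the drawing: `CN(C)c1cc[c:3]([N+:6]#[C-:4])cc1>>CN(C)c1cc[c:3]([C:4]#[N:6])cc1`. Three atoms carry labels: C3, C4 and N6. On the left, C3 is a ring carbon that bears no hydrogen, and its one substituent is N6. The two ring carbons next to C3 each carry one hydrogen and nothing else. N6 is bonded to C3 and, through a triple bond, to C4, and C4 is a terminal atom with nothing further on it. Formal charges on the left: plus on N6, minus on C4. The one other substituent in the molecule is a dimethylamino group, on the ring carbon para to C3; its nitrogen bears two methyl groups. The ring itself is a six-membered carbon ring, and its remaining positions each hold a hydrogen.

The step drawn here, read from left to right, is a rearrangement of an isocyanide to a nitrile.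

Now the step itself, atom by atom. One molecule goes in and one comes out, and both sides hold the same atoms: no partner joins and no fragment leaves. One bond forms and one breaks. C3-C4 forms. C3-N6 breaks. So the ring carbon C3 starts out attached to nitrogen and ends up attached to carbon, and the unit of C4 and N6 stays on C3 but is now attached through its other end. On the right, C4 is bonded to C3 and by a triple bond to N6, and N6 is the terminal atom. The triple bond between those two atoms is drawn on both sides of the arrow. The product is drawn with no formal charges, and the new substituent on the ring is a cyano group. The dimethylamino group, the ring hydrogens and the ring bonds stand unchanged in the drawing, so the drawn change is confined to C3, C4 and N6.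

How far a bond has come means the share that it has made of its change in Wiberg bond order between the path's two ends; energies are electronic, at B3LYP-D3(BJ)/def2-SVP, in the gas phase, counted from the minimum at the reactant end of the path. 41.1 kcal/mol is the barrier, -20.5 kcal/mol the reaction energy. The saddle point has C3-C4 at 1.61 Å (bond order 0.74) and C3-N6 at 1.83 Å (bond order 0.41). The 195 steps of its class, computed alike, have a median of 61% for how far the two forming and breaking bonds have come at the saddle point, and eight of ten lie between 53% and 62%; here it is 65% on the mean: this step lies over the upper end of that span. Beside two other classes computed alike, from the most downhill on, each with its median reaction energy and the median of how far the bonds have come at its saddle points: 78 steps of the kind a Diels-Alder reaction with an alkyne as the dienophile: -54.9 kcal/mol, 29%; this step's own class, 195 steps: -19.3 kcal/mol, 61%; 152 steps of the kind a [1,5]-sigmatropic shift of a silyl group around a cyclopentadiene ring: +1.4 kcal/mol, 51%. A next step of this step's class has 8 points to allow for around the class's median: eight of ten or more of its steps keep within that.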